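Four paths start from the same two molecules, `C/[N+:7]([CH2-:3])=[CH:2]\[C:1](C)=O` and `N#CC[CH:4]=[CH2:8]`. In the three-atom unit, N7 links the methylene end C3 to C2, the carbon that bears the acetyl group. The alkene carries the cyanomethyl group on C4 and ends in the methylene carbon C8. Each product is a five-membered ring with one nitrogen. Two choices separate the paths. One is which alkene carbon meets which end of the three-atom unit; the other is the shape of the transition state, endo or exo, with the acetyl carbonyl group s-cis to the C2-N7 double bond in all four. The substituted carbons apart paths, endo `C/[N+:7]([CH2-:3])=[CH:2]\[C:1](C)=O.N#CC[CH:4]=[CH2:8]>>C[N:7]1[CH2:3][C@H:4](CC#N)[CH2:8][C@@H:2]1[C:1](C)=O` and exo `CC(=O)/[CH:2]=[N+:7](\C)[CH2-:3].N#CC[CH:4]=[CH2:8]>>CC(=O)[C@H:2]1[N:7](C)[CH2:3][C@H:4](CC#N)[CH2:8]1`, join C2 to C8 and C3 to C4: C2-C8 and C3-C4 form. The substituted carbons bonded paths, endo `C/[N+:7]([CH2-:3])=[CH:2]\[C:1](C)=O.N#CC[CH:4]=[CH2:8]>>C[N:7]1[CH2:3][CH2:8][C@H:4](CC#N)[C@@H:2]1[C:1](C)=O` and exo `CC(=O)/[CH:2]=[N+:7](\C)[CH2-:3].N#CC[CH:4]=[CH2:8]>>CC(=O)[C@H:2]1[N:7](C)[CH2:3][CH2:8][C@@H:4]1CC#N`, reverse the pairing: C2-C4 and C3-C8 form. In all four, C4-C8 and C2-N7 drop to single bonds. How long are the two new bonds at each transition state? Are the two bonds of a pair equal in length? How high is each barrier from the common zero, and does the series single out one path? And how do the products compare in energy?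

Talk of bond progress needs a convention: charges are IAO charges and bond orders are Wiberg bond orders in the IAO basis, at B3LYP-D3(BJ)/def2-SVP. As for where the saddle points lie, the transition state is early in all four paths. For the heights that come next, energies are given in electronic energy at ωB97M-V/def2-TZVP//B3LYP-D3(BJ)/def2-SVP in the gas phase, unless something else is named, and a barrier is counted from the separated molecules. The endo structure with the substituted carbons apart comes up for inspection now: C2-C8 at the transition state of the endo substituted carbons apart path, 2.42 Å, is longer than C3-C4, 2.28 Å. This structure has a barrier of 2.6 kcal/mol in electronic energy above the separated molecules at ωB97M-V/def2-TZVP//B3LYP-D3(BJ)/def2-SVP in the gas phase on the endo substituted carbons apart path. Its exo counterpart makes the same two bonds, and C2-C8 at the transition state of the exo substituted carbons apart path, 2.39 Å, is longer than C3-C4, 2.33 Å. For the progress of this pair, at the transition state of the exo substituted carbons apart path, C3-C4 and C2-C8 are about equally far along. The calculation assigns this structure a barrier of 2.0 kcal/mol in electronic energy above the separated molecules at ωB97M-V/def2-TZVP//B3LYP-D3(BJ)/def2-SVP in the gas phase on the exo substituted carbons apart path. The other pairing starts with the endo shape, where C2-C4 at the transition state of the endo substituted carbons bonded path, 2.56 Å, is longer than C3-C8, 2.16 Å. This saddle point comes to a barrier of 3.1 kcal/mol in electronic energy above the separated molecules at ωB97M-V/def2-TZVP//B3LYP-D3(BJ)/def2-SVP in the gas phase on the endo substituted carbons bonded path. The exo shape carries the same pair of new bonds, and C3-C8 at the transition state of the exo substituted carbons bonded path, 2.23 Å, is shorter than C2-C4, 2.52 Å. The optimised structure shows a barrier of 1.2 kcal/mol in electronic energy above the separated molecules at ωB97M-V/def2-TZVP//B3LYP-D3(BJ)/def2-SVP in the gas phase on the exo substituted carbons bonded path.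

How do the two exo paths stand to each other? The barrier in electronic energy above the separated molecules at ωB97M-V/def2-TZVP//B3LYP-D3(BJ)/def2-SVP in the gas phase of the exo substituted carbons bonded path and that of the exo substituted carbons apart path lie 0.8 kcal/mol apart, which counts as about the same. On the verdict, the exo substituted carbons bonded path and the exo substituted carbons apart path lie too close to name a winner. And the endo paths beside them? From the endo substituted carbons bonded path to the exo substituted carbons bonded path the barrier in electronic energy above the separated molecules at ωB97M-V/def2-TZVP//B3LYP-D3(BJ)/def2-SVP in the gas phase goes down by 1.9 kcal/mol, from 3.1 kcal/mol to 1.2 kcal/mol. In the second comparison, from the exo substituted carbons bonded path to the endo substituted carbons apart path the barrier in electronic energy above the separated molecules at ωB97M-V/def2-TZVP//B3LYP-D3(BJ)/def2-SVP in the gas phase goes up by 1.4 kcal/mol, from 1.2 kcal/mol to 2.6 kcal/mol. Across all four, the calculation spans a range of 1.9 kcal/mol between the lowest and the highest value of the barrier in electronic energy above the separated molecules at ωB97M-V/def2-TZVP//B3LYP-D3(BJ)/def2-SVP in the gas phase in the series. Now the products. In rising order of the reaction energy in electronic energy between the separate, relaxed molecules of the two sides at ωB97M-V/def2-TZVP//B3LYP-D3(BJ)/def2-SVP in the gas phase: the exo substituted carbons bonded path, -63.1 kcal/mol; the endo substituted carbons apart path, -61.8 kcal/mol, and the endo substituted carbons bonded path, -61.1 kcal/mol, and the exo substituted carbons apart path, -61.1 kcal/mol, about the same.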